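Question: which bonds change between the labelled atoms in `COC(OC)/C(C)=[C:1]1/[CH2:2][C:4](=O)[O:5]1>>COC(OC)C(C)=[C:1]=[CH2:2].O=[C:4]=[O:5]`, and where does the barrier of this step stand in its class?

As drawn, from left to right, this step is a loss of carbon dioxide from a 4-alkylidene beta-lactone to an allene.

The bonds to break are C2-C4 and O5-C1. C2-C1 and C4-O5 each rise to a double bond. No new bond joins atoms that are apart in the reactant.

The reactant `COC(OC)/C(C)=[C:1]1/[CH2:2][C:4](=O)[O:5]1` holds a four-membered ring of C1, C2, C4 and O5, and each of the four sides of that ring is one of the bonds named. C1 is a ring carbon joined to C2 and O5, and it carries a double bond to an alkene carbon outside the ring. That outer carbon bears a methyl group and a carbon with one hydrogen and two methoxy groups. C2 is a methylene carbon with two hydrogens, lying between C1 and C4. C4 is the carbonyl carbon of the ring, with a carbonyl oxygen of its own outside the ring. O5 is the ring oxygen, joined to C4 and C1.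

The products are `[CH2:2]=[C:1]=C(C)C(OC)OC` and `O=[C:4]=[O:5]`, and the ring is gone. C1 now bears two double bonds, one to C2 and one to the outer alkene carbon, as the central carbon of an allene, and C2 is its terminal methylene. C4 now bears two double bonds, one to O5 and one to the carbonyl oxygen, and leaves as carbon dioxide.

On geometries from B3LYP-D3(BJ)/def2-SVP throughout: electronic energies in the gas phase, with barriers from the reactant at its lowest located minimum. 52.0 kcal/mol at M06-2X/def2-TZVP, 51.3 kcal/mol at ωB97M-V/def2-TZVP: this step's barrier moves by -0.7 kcal/mol between the two. That move has a median of -1.1 kcal/mol in its class (39 steps computed alike) and runs from -1.4 kcal/mol to -0.8 kcal/mol in eight of ten: this step lies over the upper end of that span. What to allow for on a next step of this class computed alike: 0.3 kcal/mol around the barrier at M06-2X/def2-TZVP with the class's median added, as in eight of ten or more of these steps. For this step the sum is 50.9 kcal/mol and the barrier at ωB97M-V/def2-TZVP 51.3 kcal/mol: 0.4 kcal/mol apart, outside the allowance; without the median added the miss is 0.7 kcal/mol; this step is itself among the 39 steps counted.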